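Let us read the starting structure together before any number comes in. You have `Oc1ccc(/[CH:3]=[CH:1]/[O:8][CH2:5][CH:6]=[CH2:2])cc1`. What sits on the reacting atoms? C3 carries the para-hydroxyphenyl ring and is doubly bonded to C1. C1 is bonded to the ether oxygen O8, and O8 is bonded to the methylene carbon C5. C5 is joined to C6, and C6 is doubly bonded to the terminal methylene carbon C2, which bears only hydrogens. The hydroxy group stands at the other end of the ring from C3.

Which bonds must change? C3-C2 forms and O8-C5 breaks. C1-O8 rises to a double bond, and so you end with an aldehyde. C5-C6 rises to a double bond. C3-C1 drops to a single bond, and C6-C2 drops to a single bond.

Where is the fork, then? The bonds are the same in both paths. The reacting atoms form a ring of six atoms at the transition state, and that ring can be a boat or a chair. The boat path gives `[CH2:5]=[CH:6][CH2:2][C@@H:3]([CH:1]=[O:8])c1ccc(O)cc1`, the chair path gives `[CH2:5]=[CH:6][CH2:2][C@H:3]([CH:1]=[O:8])c1ccc(O)cc1`. The two products are drawn as mirror images, but the reactant is achiral, so each path gives both enantiomers equally.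

What would you say from the structures alone? The forecaster reasoned that a chair should keep the two three-atom fragments staggered, while a boat would eclipse their central atoms. It thought that the aryl group on C3 could find room away from the allyl fragment in the chair and would be pushed toward it in the boat. The remote hydroxy group was expected to act alike on both paths. The forecaster argued that the unsubstituted allyl part would offer nothing to offset the advantage of the chair. The forecaster expected that the chair would have the lower barrier, by a margin that the aryl group might enlarge slightly.

One convention for the energies: what follows is electronic energy at ωB97M-V/def2-TZVP on geometries from B3LYP-D3(BJ)/def2-SVP in the gas phase wherever nothing else is named, with each barrier counted from the reactant at its lowest located minimum. The blind forecast that the chair path would have the lower barrier holds: the barrier in electronic energy above the reactant at its lowest located minimum at ωB97M-V/def2-TZVP//B3LYP-D3(BJ)/def2-SVP in the gas phase on the boat path, 35.5 kcal/mol, is higher than that on the chair path, 31.1 kcal/mol. As for the size of the gap, the blind forecast of 6.0 kcal/mol for the gap by which the chair path would lie below the other, both barriers taken in electronic energy above the reactant at its lowest located minimum at ωB97M-V/def2-TZVP//B3LYP-D3(BJ)/def2-SVP in the gas phase, came out 1.6 kcal/mol too large, which counts as a hit.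

Now set the two barriers on the common zero yourself. In the calculation, the barrier in electronic energy above the reactant at its lowest located minimum at ωB97M-V/def2-TZVP//B3LYP-D3(BJ)/def2-SVP in the gas phase of the boat path lies 4.4 kcal/mol above that of the chair path. The verdict is that the chair path is favoured over the boat path, of the paths computed.

What sets the two transition states apart? A word on definitions: charges are IAO charges and bond orders are Wiberg bond orders in the IAO basis, at B3LYP-D3(BJ)/def2-SVP. How far has the breaking bond come? On the boat side, O8-C5 has made 62% of its change in bond order at the boat transition state, and at the boat transition state, C3-C2 is less advanced than O8-C5. On the chair side, O8-C5 has made 57% of its change in bond order at the chair transition state, and at the chair transition state, C3-C2 is less advanced than O8-C5. For the place of the saddle points along the way, the transition state is central in both paths. As for the forming bond and the charges, the two paths are about the same in the share of its change in bond order that C3-C2 has made, the charge on C3, the charge on O8, the charge on C5 and the charge on C2, all at the transition state.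

Do the products tell the paths apart in energy? The optimised structures show that the reaction energy in electronic energy between the separate, relaxed molecules of the two sides at ωB97M-V/def2-TZVP//B3LYP-D3(BJ)/def2-SVP in the gas phase on the chair path, -16.7 kcal/mol, and that on the boat path, -17.2 kcal/mol, are about the same. The small gap between the two enantiomers can only come from the conformers computed. And what of the barriers at the level of the geometries? There the barrier in electronic energy above the reactant at its lowest located minimum at B3LYP-D3(BJ)/def2-SVP in the gas phase on the chair path, 25.5 kcal/mol, is lower than that on the boat path, 28.9 kcal/mol.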